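Question: for the rearrangement `Clc1cccc(/[CH:8]=[CH:1]/[O:6][CH2:7][CH:5]=[CH2:9])c1>>Clc1cccc([C@H:8]([CH2:9][CH:5]=[CH2:7])[CH:1]=[O:6])c1`, passing through a boat-shaped ring of six reacting atoms, how high is the barrier, how long are the two changing bonds at the transition state, and where along the path does that transition state lie?

On seeing the structures, the forecaster thought of a single pericyclic shift in which the allyl chain would move from the ether oxygen to the far carbon of the vinyl group. The drawn structures say which bonds are involved. In `Clc1cccc(/[CH:8]=[CH:1]/[O:6][CH2:7][CH:5]=[CH2:9])c1` the oxygen O6 carries the allyl methylene C7, and C8 carries the chlorophenyl ring. In `Clc1cccc([C@H:8]([CH2:9][CH:5]=[CH2:7])[CH:1]=[O:6])c1` the allyl chain is attached to C8 through C9, and C1 with O6 has become an aldehyde group. O6-C7 breaks and C8-C9 forms, while C1-O6 rises to a double bond, C7-C5 rises to a double bond, C8-C1 drops to a single bond and C5-C9 drops to a single bond.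

The forecaster reasoned that no intermediate should intervene. It reasoned that the boat arrangement would set the two fragments eclipsed over one another, so that the partial bonds should repel one another and the barrier should exceed that of a chair. The forecaster argued that the aryl group on C8 would give up its conjugation with the vinyl ether double bond as C8 becomes pyramidal, which should add somewhat to the barrier. The chlorine was expected to matter hardly at all. The forecaster assumed that the absence of any solvent should keep the barrier on the high side. For the geometry, the forecaster pictured a stretched carbon-oxygen bond beside a carbon-carbon bond that would still be long, and it thought the boat would open the ring further. The forecaster judged that the transition state would be balanced and concluded that it should be central.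

Now the calculation, starting with the geometry. The breaking bond starts as O6-C7 measuring 1.42 Å at the reactant end of the path, and the saddle point shows O6-C7 measuring 2.02 Å at the transition state. For this bond, the forecast of 1.98 Å for O6-C7 is 0.04 Å shorter than the calculated value and counts as a hit. The bond that closes appears in the optimised structure as C8-C9 measuring 2.46 Å, on its way to C8-C9 measuring 1.53 Å at the product end of the path. The blind forecast of 2.28 Å for C8-C9 at the transition state is 0.18 Å shorter than the calculated value.

The energy needs a convention: what follows is electronic energy at ωB97M-V/def2-TZVP on geometries from B3LYP-D3(BJ)/def2-SVP in the gas phase wherever nothing else is named, with each barrier counted from the minimum at the reactant end of the path. The climb from the ether to the boat comes out as a barrier of 35.7 kcal/mol in electronic energy above the minimum at the reactant end of the path at ωB97M-V/def2-TZVP//B3LYP-D3(BJ)/def2-SVP in the gas phase. On this height, the blind forecast of 34.0 kcal/mol for the barrier in electronic energy above the minimum at the reactant end of the path at ωB97M-V/def2-TZVP//B3LYP-D3(BJ)/def2-SVP in the gas phase lies 1.7 kcal/mol under the calculated value and counts as a hit. The aldehyde is reached with a reaction energy of -14.9 kcal/mol in electronic energy between the minima at the two ends of the path at ωB97M-V/def2-TZVP//B3LYP-D3(BJ)/def2-SVP in the gas phase.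

What remains is the place of the transition state on the path, which is read from bond orders; the charges are IAO charges and the bond orders are of Wiberg's kind, in the IAO basis, at B3LYP-D3(BJ)/def2-SVP. The computed saddle point has O6-C7 with a bond order of 0.36 at the transition state and C8-C9 with a bond order of 0.25. In terms of progress, O6-C7 has made 62% of its change in bond order, whereas C8-C9 has made 25% of its change in bond order. On average the two forming and breaking bonds stand at 44% of their change in bond order. Regarding its position, the blind forecast that the transition state would be central holds: the transition state is central.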